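The forecaster had before it only the drawn structures, the two bonds that change, and the method to be applied; it had seen nothing of what the calculation returns. The reactant is `[N:1]#[C:6][CH2:7]CC=O`, a chain in which a cyano group, a run of two methylene carbons and an aldehyde group follow one another. The product is `[C-:6]#[N+:1][CH2:7]CC=O`, in which the same chain hangs from nitrogen, with a formal positive charge on N1 and a formal negative charge on C6. In labelled form the step is `O=CC[CH2:7][C:6]#[N:1]>>O=CC[CH2:7][N+:1]#[C-:6]`. The methylene carbon C7 changes its partner within the two-atom unit: C7-C6 breaks and C7-N1 forms. The triple bond of that unit is drawn on both sides. C7, C6 and N1 make up a ring of three atoms at the saddle point.

From these structures the forecaster reasoned that C7 would bridge the two ends of the cyanide unit in a single unimolecular shift. It expected the bond being given up to be heavily stretched at the saddle point, and it expected the new bond to be only partly made. The forecaster argued that the aldehyde group could not conjugate with the migrating centre, since a methylene carbon would separate the two. Its influence was expected to be a weak inductive one. The forecaster therefore thought that the compound should behave as a plain primary alkyl case. It reasoned that a primary migrating carbon would draw no stabilisation from its neighbours, so the barrier should be demanding. On geometry, the forecaster pictured C7 at roughly equal distance from both ends of the unit, and it guessed that the contact to C6 would be the slightly closer one. The bridged arrangement was thought to be fairly symmetric, and the forecaster judged that the transition state would be central.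

The calculated geometry comes first. The path starts with C7-C6 at 1.46 Å at the reactant end of the path and finishes with C7-N1 at 1.42 Å at the product end of the path. Between these ends, the path has a single stage. At the saddle point the calculation gives lengths of 1.85 Å for C7-N1 and 1.79 Å for C7-C6 at the transition state.

How far each bond has changed needs a definition: by bond order is meant the Wiberg bond order in the IAO basis, by charge the IAO charge, at B3LYP-D3(BJ)/def2-SVP. On that definition the calculation gives a C7-C6 bond order of 0.55 at the transition state and a C7-N1 bond order of 0.46. In terms of progress, C7-C6 has made 49% of its change in bond order, and C7-N1 has made 44% of its change in bond order. As a mean, on average the two forming and breaking bonds stand at 47% of their change in bond order, and the calculation assigns a synchronicity of 0.94 at the transition state.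

The charges on the three ring atoms can be followed along the same stretch of path. The calculation finds C7 with a charge of -0.27 e at the reactant end of the path and C7 with a charge of -0.12 e at the transition state. For the carbon of the two-atom unit it finds C6 with a charge of 0.13 e at the reactant end of the path and C6 with a charge of -0.08 e at the transition state. For the nitrogen it finds N1 with a charge of -0.23 e at the reactant end of the path and N1 with a charge of -0.20 e at the transition state.

Only now does the question of height arise, and a convention is needed: what follows is electronic energy at M06-2X/def2-TZVP on geometries from B3LYP-D3(BJ)/def2-SVP in the gas phase wherever nothing else is named, with each barrier counted from the minimum at the reactant end of the path. The calculation gives a barrier of 59.8 kcal/mol in electronic energy above the minimum at the reactant end of the path at M06-2X/def2-TZVP//B3LYP-D3(BJ)/def2-SVP in the gas phase. For the step as a whole it gives a reaction energy of 20.4 kcal/mol in electronic energy between the minima at the two ends of the path at M06-2X/def2-TZVP//B3LYP-D3(BJ)/def2-SVP in the gas phase.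

The guesses can then be taken one by one. On the height of the saddle point, the blind forecast of 60.0 kcal/mol for the barrier in electronic energy above the minimum at the reactant end of the path at M06-2X/def2-TZVP//B3LYP-D3(BJ)/def2-SVP in the gas phase came out 0.2 kcal/mol too high, which counts as a hit. On the new bond, the blind forecast of 1.90 Å for C7-N1 at the transition state came out 0.05 Å too long, which counts as a hit. On the bond given up, the forecast of 1.85 Å for C7-C6 came out 0.06 Å too long, which counts as a hit. On the place of the saddle point along the path, the blind forecast that the transition state would be central holds: this is a central transition state.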